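`CC[C:9](=[CH2:5])[CH:1]=[O:6].C1[CH:2]=[CH:7]1`

Groups first: in the unsaturated aldehyde, C9 carries an ethyl group and stands between the terminal methylene carbon C5 and the aldehyde carbon C1, whose oxygen is O6. In cyclopropene, a methylene group bridges the two carbons of the double bond, C2 and C7, and each of these carries one hydrogen. The reaction as drawn is `CC[C:9](=[CH2:5])[CH:1]=[O:6].C1[CH:2]=[CH:7]1>>CC[C:9]1=[CH:1][O:6][C@H:7]2C[C@H:2]2[CH2:5]1`. As drawn, from left to right, this step is a hetero-Diels-Alder reaction of a heterodiene with an alkene. The heterodiene is the chain O6, C1, C9, C5, and the alkene is cyclopropene. The product side holds one molecule, a six-membered oxygen ring fused to a three-membered carbon ring. Two bonds form: C5-C2 and O6-C7. C1-O6 drops to a single bond, as do C5-C9 and C2-C7, while C9-C1 rises to a double bond. The two rings share the carbons C2 and C7. O6 in the product is an enol ether oxygen, bonded to C1 and C7. The energies are electronic, in the gas phase; the two levels differ in how the energy is computed, not in the structures: the geometries are those of B3LYP-D3(BJ)/def2-SVP; each reaction energy is taken between the separate, relaxed molecules of the two sides. The reaction energy of this step is -49.1 kcal/mol at B3LYP/def2-SVP, -54.7 kcal/mol at B3LYP-D3(BJ)/def2-SVP: a shift of -5.6 kcal/mol. For this class (174 counted steps), the median shift is -6.8 kcal/mol, with eight of ten between -8.8 kcal/mol and -5.6 kcal/mol; among those counted, this step lies at the upper end of that span. With a further step of this class in hand, take 6.8 kcal/mol off the value at B3LYP/def2-SVP, and the result estimates that step's reaction energy at B3LYP-D3(BJ)/def2-SVP, usually to within 2.0 kcal/mol (how far that span reaches from its median); the margin tells how well the one level can stand in for the other in this class, not how accurate either is. This step by the rule: -49.1 kcal/mol less 6.8 kcal/mol comes to -55.9 kcal/mol, where B3LYP-D3(BJ)/def2-SVP gives -54.7 kcal/mol, a gap of 1.2 kcal/mol, inside the margin.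

How often such an estimate holds was counted on some computed cases of the class; for further cases it may hold less often.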